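The groups on and next to the reacting atoms can be read straight off the drawing: `C[N+:2](=[CH2:6])[N-:3]C(=O)C(F)(F)F.CC(=O)[C:5](C)=[CH2:4]>>CC(=O)[C@@:5]1(C)[CH2:6][N:2](C)[N:3](C(=O)C(F)(F)F)[CH2:4]1`. As drawn, from left to right, this step is a 1,3-dipolar cycloaddition of an azomethine imine to an alkene.

Two molecules stand on the left. In the azomethine imine, C6 is a plain methylene end, double-bonded to N2. N2 bears a methyl group and the formal positive charge. N3 is the nitrogen next to it, with the formal negative charge and a trifluoroacetyl group. That puts a carbonyl group directly on a reacting atom of the dipole. The second molecule is a ketone as well as an alkene. Its double bond joins C4, a second plain methylene end, to C5, which bears a methyl group and an acetyl group. C5 has no hydrogen at all, while C4 and C6 have two each, and the carbonyl group of the acetyl stands directly on C5.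

One neutral molecule stands on the right, a five-membered ring with no formal charges left on N2 or N3. Two bonds form. C6-C5 is a new carbon-carbon bond between the methylene end of the dipole and the substituted carbon of the alkene. N3-C4 is a new bond between the formerly negative nitrogen and the methylene end of the alkene. C6-N2 drops to a single bond, and C5-C4 drops to a single bond. In the product C5 is a stereocentre, drawn as one mirror form, with all four of its bonds going to carbon.

In this class two molecules become one; for both reaction energies the reactant side's energy is taken off the product side's: a difference between the separate, relaxed molecules of the two sides; a single level serves throughout, B3LYP-D3(BJ)/def2-SVP in the gas phase, for geometries and harmonic frequencies too. A correction of +4.5 kcal/mol leads from this step's reaction energy of -41.6 kcal/mol in electronic energy to -37.1 kcal/mol with zero-point energy. Every vibration keeps some energy even at absolute zero, its zero-point energy; one molecule made from two has more vibrations than the two had together. Whatever the class, over 22,029 computed steps in which two molecules become one, the largest with 28 non-hydrogen atoms, +4.5 kcal/mol is the median correction, and from +3.4 kcal/mol to +5.6 kcal/mol lie four in five; without a class to go by, the estimate is the electronic reaction energy plus 4.5 kcal/mol, give or take 1.1 kcal/mol. That count is mostly of cycloadditions, though, and a whole class of any kind can lie outside its margin. For the 238 steps counted in this class alone the correction has a median of +4.7 kcal/mol and spans +4.3 kcal/mol to +5.1 kcal/mol in four cases of five; the step told here stands inside that range. The class's rule gives a further step's reaction energy with zero-point energy as its electronic reaction energy plus 4.7 kcal/mol, give or take 0.4 kcal/mol, that range's farthest reach from its median; such a margin covers the correction alone and says nothing of how accurate either reaction energy is. On this step the rule by the count of molecules gives -37.1 kcal/mol, which is the computed value to the tenth. The class's rule on this step: -41.6 kcal/mol plus 4.7 kcal/mol gives -36.9 kcal/mol, 0.2 kcal/mol from the computed -37.1 kcal/mol, inside the class's margin of 0.4 kcal/mol; of the two the rule by the count of molecules lands nearer.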